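`COc1ccccc1[CH2:9][CH2:3][S@@:1](C)=[O:8]>>COc1ccccc1[CH:9]=[CH2:3].C[S:1][OH:8]`

`C[S@:1](=[O:8])[CH2:3][CH2:9]c1cccc(F)c1>>C[S:1][OH:8].Fc1cccc([CH:9]=[CH2:3])c1`

Taken from left to right as drawn, the one reaction is a sulfoxide syn elimination and so is the other.

Apart from the configuration drawn at S1, which does not affect the energies, the single change between the two structures is the aryl group on C9: a 2-methoxyphenyl ring in the 2-methoxyphenyl member, a 3-fluorophenyl ring in the 3-fluorophenyl member. The left-hand side of each reaction is one molecule, a sulfoxide in which a two-carbon chain, C9 and C3, links the aryl ring to S1, and S1 carries a methyl group and O8. H9 stands on C9. The right-hand side of each reaction is two molecules: an aryl alkene made up of the ring, C9 and C3, and a small sulfur compound in which S1 carries the methyl group and O8, and O8 bears the former H9. The right-hand side has the H9-O8 bond, which the left-hand side lacks. H9-C9 and C3-S1 are gone. C9-C3 rises to a double bond, and S1-O8 drops to a single bond. The aryl group sits directly on C9, an atom whose bonds change, on both sides of each reaction. The sulfur compound carries neither ring. In the 2-methoxyphenyl member the methoxy group stands on the ring carbon next to the one bonded to C9; in the 3-fluorophenyl member the fluorine stands two ring bonds away from that carbon.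

Which member has the lower, that is the more negative, reaction energy is said only for differences above 1.0 kcal/mol; the four numbers rest on the structures optimised at B3LYP-D3(BJ)/def2-SVP; the reaction energies compared are electronic ones, for the gas phase; both reaction energies are defined alike: the difference between the separate, relaxed molecules of the two sides, with the left-hand side subtracted. At B3LYP/def2-SVP, 5.0 kcal/mol is computed as the reaction energy of the 2-methoxyphenyl member, 3.8 kcal/mol as that of the 3-fluorophenyl member; the 3-fluorophenyl member's reaction energy is the lower of the two, by 1.2 kcal/mol. At B3LYP-D3(BJ)/def2-SVP the reaction energy of the 2-methoxyphenyl member is 12.2 kcal/mol and that of the 3-fluorophenyl member 10.8 kcal/mol; the 3-fluorophenyl member's reaction energy is the lower of the two, by 1.4 kcal/mol. Subtracting the 2-methoxyphenyl member's reaction energy from the 3-fluorophenyl member's gives the energy of a formal exchange: the 3-fluorophenyl member's reaction forwards, the 2-methoxyphenyl member's backwards. On going from B3LYP/def2-SVP to B3LYP-D3(BJ)/def2-SVP the reaction energy of the 2-methoxyphenyl member shifts by +7.2 kcal/mol, the one of the 3-fluorophenyl member by +7.0 kcal/mol; that takes the difference from -1.2 kcal/mol to -1.4 kcal/mol: a change of 0.2 kcal/mol. For 74 pairs from 69 reactions of the class, by size, reaction energies shift by 7.0 kcal/mol in the median and differences change by 0.8 kcal/mol; eight in ten differences change by no more than 1.4 kcal/mol; of 57 pairs with a lower member at B3LYP/def2-SVP, that member is still the lower at B3LYP-D3(BJ)/def2-SVP in 42, the other one in none, and the call is too close in 15; this pair is part of that count. If a further pair from the class is to be judged, the difference at B3LYP-D3(BJ)/def2-SVP can be put equal to the one at B3LYP/def2-SVP, a rule that is off by 1.4 kcal/mol or less eight times out of ten; of the 57 ranked pairs the ranking survives in 42; single reaction energies are shifted at least twice as much, 7.0 kcal/mol against 0.8 kcal/mol in the median; agreement between the two settings is counted; the accuracy of either level is a separate matter. Held against that rule, this pair's difference changes by 0.2 kcal/mol, within the rule's 1.4 kcal/mol; the 3-fluorophenyl member stays the lower member, at B3LYP/def2-SVP and at B3LYP-D3(BJ)/def2-SVP.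

How often such an estimate holds was counted on some computed cases of the class; for further cases it may hold less often.

A basis as small as def2-SVP describes oxidised sulfur poorly. With the geometries unchanged, a better level, ωB97M-V/def2-TZVP, gives reaction energies of +20.0 kcal/mol for the 2-methoxyphenyl member and +18.0 kcal/mol for the 3-fluorophenyl member.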